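Four paths start from the same two molecules, the diene `ClC1=CC=CC1` and the alkene `C=C(Br)C(=O)OC`. In the labelled diene `Cl[C:4]1=[CH:8][CH:6]=[CH:7]C1`, C4 carries the chlorine and stands at one end of the diene unit, with C7 at the other end; C8 and C6 lie between them. In the labelled alkene `COC(=O)[C:2](Br)=[CH2:9]`, C2 carries the bromine and the ester group, and C9 is the methylene end. These ends can pair in two ways. On the ortho paths, as in `Cl[C:4]1=[CH:8][CH:6]=[CH:7]C1.COC(=O)[C:2](Br)=[CH2:9]>>COC(=O)[C@@:2]1(Br)[C@:4]2(Cl)C[C@@H:7]([CH:6]=[CH:8]2)[CH2:9]1`, the new bonds are C4-C2 and C7-C9. On the meta paths, as in `Cl[C:4]1=[CH:8][CH:6]=[CH:7]C1.COC(=O)[C:2](Br)=[CH2:9]>>COC(=O)[C@@:2]1(Br)[C@H:7]2C[C@:4](Cl)([CH:8]=[CH:6]2)[CH2:9]1`, the new bonds are C4-C9 and C7-C2. Each pairing goes by two names, endo and exo, and each of the four names has its own product. The remaining changes are common to all four paths: C8-C6 rises to a double bond, while C4-C8, C6-C7 and C2-C9 each drop to a single bond. At every transition state the reacting atoms form a ring of six atoms. How far has each new bond come at these transition states? How high is each barrier? Which barriers can be told apart, and which cannot?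

By bond order is meant the Wiberg bond order in the IAO basis, at B3LYP-D3(BJ)/def2-SVP. Take the endo ortho path, with its product `COC(=O)[C@:2]1(Br)[CH2:9][C@@H:7]2[CH:6]=[CH:8][C@@:4]1(Cl)C2`. At its transition state, C4-C2 stands at 19% of its change in bond order at the transition state of the endo ortho path, and C7-C9 stands at 51% of its change in bond order. Unless something else is named, an energy here is an electronic energy at ωB97M-V/def2-TZVP on geometries from B3LYP-D3(BJ)/def2-SVP in the gas phase, and a barrier is counted from the separated molecules. This path has a 12.0 kcal/mol barrier in electronic energy above the separated molecules at ωB97M-V/def2-TZVP//B3LYP-D3(BJ)/def2-SVP in the gas phase on the endo ortho path.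

The exo meta path leads to `COC(=O)[C@:2]1(Br)[CH2:9][C@@:4]2(Cl)[CH:8]=[CH:6][C@@H:7]1C2`. Its forming bonds show these values: C4-C9 stands at 49% of its change in bond order at the transition state of the exo meta path, and C7-C2 stands at 25% of its change in bond order. The calculation assigns it a 12.7 kcal/mol barrier in electronic energy above the separated molecules at ωB97M-V/def2-TZVP//B3LYP-D3(BJ)/def2-SVP in the gas phase on the exo meta path.

The endo meta path leads to `COC(=O)[C@:2]1(Br)[CH2:9][C@:4]2(Cl)[CH:8]=[CH:6][C@H:7]1C2`. Here, C4-C9 stands at 47% of its change in bond order at the transition state of the endo meta path, and C7-C2 stands at 27% of its change in bond order. This path comes to a 12.6 kcal/mol barrier in electronic energy above the separated molecules at ωB97M-V/def2-TZVP//B3LYP-D3(BJ)/def2-SVP in the gas phase on the endo meta path.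

The exo ortho path leads to `COC(=O)[C@:2]1(Br)[CH2:9][C@H:7]2[CH:6]=[CH:8][C@:4]1(Cl)C2`. For this path, C4-C2 stands at 19% of its change in bond order at the transition state of the exo ortho path, and C7-C9 stands at 51% of its change in bond order. It shows an 11.5 kcal/mol barrier in electronic energy above the separated molecules at ωB97M-V/def2-TZVP//B3LYP-D3(BJ)/def2-SVP in the gas phase on the exo ortho path.

The two ortho paths come first in the comparison: the barrier in electronic energy above the separated molecules at ωB97M-V/def2-TZVP//B3LYP-D3(BJ)/def2-SVP in the gas phase of the endo ortho path and that of the exo ortho path lie 0.5 kcal/mol apart, which counts as about the same. For this pair, the exo ortho path and the endo ortho path lie too close to name a winner. The meta paths now join the comparison. The barrier in electronic energy above the separated molecules at ωB97M-V/def2-TZVP//B3LYP-D3(BJ)/def2-SVP in the gas phase on the exo ortho path, 11.5 kcal/mol, is lower than that on the endo meta path, 12.6 kcal/mol. From the exo ortho path to the exo meta path the barrier in electronic energy above the separated molecules at ωB97M-V/def2-TZVP//B3LYP-D3(BJ)/def2-SVP in the gas phase goes up by 1.2 kcal/mol, from 11.5 kcal/mol to 12.7 kcal/mol. A further pair comes next: the barrier in electronic energy above the separated molecules at ωB97M-V/def2-TZVP//B3LYP-D3(BJ)/def2-SVP in the gas phase on the endo meta path, 12.6 kcal/mol, and that on the endo ortho path, 12.0 kcal/mol, are about the same. The second meta path meets the same partner: the barrier in electronic energy above the separated molecules at ωB97M-V/def2-TZVP//B3LYP-D3(BJ)/def2-SVP in the gas phase on the endo ortho path, 12.0 kcal/mol, and that on the exo meta path, 12.7 kcal/mol, are about the same. Over all four paths, the calculation finds a range of 1.2 kcal/mol between the lowest and the highest value of the barrier in electronic energy above the separated molecules at ωB97M-V/def2-TZVP//B3LYP-D3(BJ)/def2-SVP in the gas phase in the series.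

What sets the transition states apart? Their place on the path is one question, and the transition state is early in all four paths. Which new bond has come further on each path? On the ortho side, C7-C9 is further along than C4-C2 at the transition state of the endo ortho path, and C7-C9 is further along than C4-C2 at the transition state of the exo ortho path. On the meta side, C4-C9 is further along than C7-C2 at the transition state of the endo meta path, and at the transition state of the exo meta path, C4-C9 is further along than C7-C2. How evenly do the two new bonds form on each path? In rising order of the synchronicity at the transition state: the endo ortho path, 0.54, and the exo ortho path, 0.54, about the same; the exo meta path, 0.68, and the endo meta path, 0.73, about the same. The products remain, each formed from the same two molecules. How do the four reaction energies stand? In rising order of the reaction energy in electronic energy between the separate, relaxed molecules of the two sides at ωB97M-V/def2-TZVP//B3LYP-D3(BJ)/def2-SVP in the gas phase: the endo meta path, -34.5 kcal/mol; the exo meta path, -33.3 kcal/mol; the endo ortho path, -31.3 kcal/mol, and the exo ortho path, -30.6 kcal/mol, about the same.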